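Start with what sits at each reacting atom in the step as drawn: `[CH:3]#[N+:5][O-:8].O=C1C=CC(=O)N1C[CH:1]=[CH2:7]>>O=C1C=CC(=O)N1C[C@@H:1]1[O:8][N:5]=[CH:3][CH2:7]1`. As drawn, from left to right, this step is a 1,3-dipolar cycloaddition of a nitrile oxide to an alkene. The nitrile oxide `[CH:3]#[N+:5][O-:8]` carries no substituent beyond one hydrogen: C3 bears that hydrogen and is triply bonded to N5. N5 bears the formal plus charge, and O8, joined to N5, bears the formal minus charge. The alkene `[CH2:7]=[CH:1]CN1C(=O)C=CC1=O` has its double bond at the end of a chain, between C1 and C7. C7 is a methylene end with two hydrogens. C1 bears one hydrogen and a methylene link, and that link runs to the nitrogen of a maleimide ring, which places C1 two bonds from that nitrogen. The maleimide ring has five atoms: the nitrogen, two carbonyl carbons flanking it, and the two carbons of a ring double bond. None of these ring atoms carries a label, and the ring is drawn the same on both sides of the arrow.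

Two bonds form. C3-C7 joins the carbon of the nitrile oxide to the methylene end of the alkene, and O8-C1 joins the oxygen to the alkene carbon that bears the link. C3-N5 drops from a triple to a double bond, and C7-C1 drops to a single bond. N5-O8 is drawn as a single bond on both sides. The product `O=C1C=CC(=O)N1C[C@H:1]1[CH2:7][CH:3]=[N:5][O:8]1` holds a new five-membered ring of C1, O8, N5, C3 and C7, with its formal charges gone. C1 is now a stereocentre bearing O8, C7, one hydrogen and the link to the maleimide, and C3 keeps its hydrogen. Gas phase, electronic energies, barriers from the separated molecules; the geometries come from B3LYP-D3(BJ)/def2-SVP. 7.1 kcal/mol at B3LYP-D3(BJ)/def2-SVP, 12.4 kcal/mol at ωB97M-V/def2-TZVP: this step's barrier moves by +5.3 kcal/mol between the two. In its class, 1,453 steps computed alike, the same change comes to +4.9 kcal/mol in the median and to between +3.8 kcal/mol and +5.7 kcal/mol in eight of ten: this step lies inside that span. What to allow for on a next step of this class computed alike: 1.1 kcal/mol around the barrier at B3LYP-D3(BJ)/def2-SVP with the class's median added, as in eight of ten or more of these steps. On this step itself 7.1 kcal/mol with the median added gives 12.0 kcal/mol, 0.4 kcal/mol from the 12.4 kcal/mol at ωB97M-V/def2-TZVP: within that allowance.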